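In `Fc1cc(F)cc([C@@H:4]2[CH:5]=[CH:8][CH2:10][CH:11]=[CH:2]2)c1>>Fc1cc(F)cc(-[c:4]2[cH:5][cH:8][cH:10][cH:11][cH:2]2)c1.[H][H]`, H4-H10 has to be made, while H4-C4 and C10-H10 have to be broken. As drawn, from left to right, this step is a loss of dihydrogen from a cyclohexa-1,4-diene to an arene. The reactant, `Fc1cc(F)cc([CH:4]2[CH:5]=[CH:8][CH2:10][CH:11]=[CH:2]2)c1`, is a single molecule built on a six-membered carbon ring. Its two saturated ring carbons, C4 and C10, stand opposite each other, with two ring carbons on each path between them. C4 bears one hydrogen, H4, and a phenyl ring with two fluorine atoms, both meta to the bond to C4. C10 bears two hydrogens, and H10 is the one that is lost. C5-C8 and C11-C2 are drawn as double bonds in this ring, and C4-C5, C4-C2, C8-C10 and C10-C11 as single bonds. The product side holds two molecules. One is `Fc1cc(F)cc(-[c:4]2[cH:5][cH:8][cH:10][cH:11][cH:2]2)c1`, in which two benzene rings are joined through C4. In this molecule C4 carries no hydrogen and C10 carries one, and the labelled ring has its bonds drawn alike, as bonds of an arene. The other molecule is dihydrogen, `[H][H]`, made of H4 and H10. The class is one in which one molecule becomes two; a single level serves throughout, B3LYP-D3(BJ)/def2-SVP in the gas phase, for geometries and harmonic frequencies too; both reaction energies are taken between the separate, relaxed molecules of the two sides, the reactant side's energy being taken off the product side's; each species counts as an ideal gas at 1 atm, 298.15 K. This step's reaction energy is -5.1 kcal/mol in electronic energy and -17.9 kcal/mol in free energy: a correction of -12.8 kcal/mol. One molecule ends as two, so vibration has turned into free motion: the entropy term alone comes to -7.1 kcal/mol; zero-point energy and thermal enthalpy make up the other -5.7 kcal/mol of the correction. Over all 8,144 computed steps in which one molecule becomes two, whatever their class, none larger than 24 non-hydrogen atoms, the median of the corrections is -15.1 kcal/mol and four in five fall between -17.1 kcal/mol and -13.3 kcal/mol; a step of an unknown class can go by this: take 15.1 kcal/mol off its electronic reaction energy, give or take 2.0 kcal/mol. The margin is too narrow for some kinds of splitting, though, which take off about 18 kcal/mol. -13.8 kcal/mol is the median correction of 117 counted steps of this one class; four in five of them lie from -15.3 kcal/mol to -13.3 kcal/mol; this step lies over that range. Knowing the class sharpens the estimate: take 13.8 kcal/mol off the electronic reaction energy of a further step to reach the one in free energy, margin 1.5 kcal/mol (how far that range reaches from its median); what the margin covers is the correction's spread, not the error of a reaction energy. Worked on this step, the rule by the count of molecules gives -20.2 kcal/mol; computed: -17.9 kcal/mol; 2.3 kcal/mol apart, outside the count's margin of 2.0 kcal/mol. Worked with the class's median, -5.1 kcal/mol less 13.8 kcal/mol comes to -18.9 kcal/mol, 1.0 kcal/mol from the computed -17.9 kcal/mol, inside the class's margin of 1.5 kcal/mol; of the two the class's rule lands nearer; since the class's margin is the longer side of the class's range, a step beyond the end nearer the median can still lie inside that margin.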